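Read the groups next to the reacting atoms straight off the drawing: `C[CH:3]=[O:9].C=[CH:1][C:5](N)=O>>C=[CH:1][C@@H:3](C)[O:9][C:5](N)=O`.

The steps of one class all share one pattern of changing bonds between the same elements; in this step a carbon-carbon bond forms, a carbon-oxygen bond forms, a carbon-carbon bond breaks and a carbon-oxygen double bond becomes a single bond; the members are steps that start from two molecules, taken from a public data set and computed anew. Membership goes by the changing bonds and by which of them share an atom, not by what else the molecules bear; the largest member has 10 non-hydrogen atoms.

What are the two molecules? One is acetaldehyde. Its carbonyl carbon C3 bears a methyl group and a hydrogen, and its carbonyl oxygen is O9. The other is acrylamide. Here C1 is the inner carbon of the vinyl group, with a hydrogen and the methylene end on it, and C1 is joined to C5, the carbonyl carbon of the amide. C5 bears an amino group and a carbonyl oxygen of its own, and that oxygen carries no label because none of its bonds is on the list of changes.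

Which bonds change, then? C3-C1 forms, and O9-C5 forms. C5-C1 breaks. C3-O9 drops to a single bond. Where do you find the four reacting atoms at the saddle point? C1, C3, O9 and C5 form a ring of four atoms there.

And what is new in the product, `C=[CH:1][C@@H:3](C)[O:9][C:5](N)=O`? It is a carbamate. C3 now bears the vinyl group through C1, and with O9, the methyl group and the hydrogen it is a stereocentre. C5 now bears O9 in place of C1.

Measured from the separated molecules, the two barriers share one level, B3LYP-D3(BJ)/def2-SVP, which also gave geometries and harmonic frequencies; each gas counts as ideal, 1 atm, 298.15 K; in this class two molecules meet at the saddle point. Zero-point energy, thermal enthalpy and entropy all change on the way up; the first two changes, and minus the temperature times the third, make the electronic barrier a free energy of activation. This step's barrier goes from 70.2 kcal/mol in electronic energy to 84.1 kcal/mol in free energy: by +13.9 kcal/mol. By itself the entropy term is +14.0 kcal/mol: two molecules that moved freely are one unit at the saddle point, and that motion is now vibration. Four in five of 72 counted steps of the class show a correction from +11.1 kcal/mol to +15.2 kcal/mol, median +13.2 kcal/mol; this step's correction lies inside that range. Adding 13.2 kcal/mol to the electronic barrier of each of these steps gave the one in free energy to within 2.1 kcal/mol in at least four cases in five: the margin to keep. This step's own sum, 83.4 kcal/mol, misses the computed 84.1 kcal/mol by 0.7 kcal/mol: inside the margin.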